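Which groups sit on or next to the reacting atoms of `O=[S:5]1(=O)[CH2:7][CH:2]=[CH:9][C@H:1]1OC(F)(F)F>>O=[S:5]=O.FC(F)(F)O/[CH:1]=[CH:9]/[CH:2]=[CH2:7]`? S5 carries two oxo oxygens, C1 carries a trifluoromethoxy group and one hydrogen, and C7 is a methylene carbon.

The step drawn here, read from left to right, is a cheletropic loss of sulfur dioxide from a 3-sulfolene to a diene.

What stands on each side? The left side holds one molecule, `O=[S:5]1(=O)[CH2:7][CH:2]=[CH:9][C@H:1]1OC(F)(F)F`, a five-membered ring of one sulfur and four carbons, with its carbon-carbon double bond between C2 and C9. C1 is drawn there as a stereocentre. The right side holds two molecules: sulfur dioxide, `O=[S:5]=O`, which contains S5, and the open-chain diene `[CH2:7]=[CH:2]/[CH:9]=[CH:1]/OC(F)(F)F`, whose four carbons run C7, C2, C9, C1.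

Which bonds are gone, and which are new? Two bonds break, C7-S5 and C1-S5. No bond forms between atoms that were unbonded on the left. Within the carbon chain, C7-C2 rises to a double bond, C9-C1 rises to a double bond, and C2-C9 drops to a single bond.

What does the drawing give C1 on the product side? C1 is now a doubly bonded carbon at one end of the diene and is no stereocentre. Across C9-C1, the oxygen of the trifluoromethoxy group and C2 are drawn trans.

Throughout this class one molecule becomes two; geometries, harmonic frequencies and energies are all computed at B3LYP-D3(BJ)/def2-SVP in the gas phase; each reaction energy is the difference between the separate, relaxed molecules of the two sides: what the product side has, less what the reactant side has; each species counts as an ideal gas at 1 atm, 298.15 K. A correction of -16.8 kcal/mol leads from this step's reaction energy of 0.8 kcal/mol in electronic energy to -16.0 kcal/mol in free energy. One molecule ends as two, so vibration has turned into free motion: the entropy term alone comes to -14.5 kcal/mol; zero-point energy and thermal enthalpy make up the other -2.3 kcal/mol of the correction. Whatever the class, over 8,144 computed steps in which one molecule becomes two, the largest with 24 non-hydrogen atoms, around a median of -15.1 kcal/mol, four in five of the corrections lie from -17.1 kcal/mol to -13.3 kcal/mol; without a class to go by, the estimate is the electronic reaction energy less 15.1 kcal/mol, give or take 2.0 kcal/mol. That margin comes from the steps counted, most of which lose a small molecule, and does not hold for every class: many steps that split a molecule take off about 18 kcal/mol. Within the class, over 493 counted steps, the correction has its median at -16.5 kcal/mol; -17.4 kcal/mol to -15.9 kcal/mol holds four of five; the step told here stands inside that range. The finer rule puts the reaction energy in free energy of a further step of the class at its electronic reaction energy less 16.5 kcal/mol, margin 0.9 kcal/mol (how far that range reaches from its median); such a margin covers the correction alone and says nothing of how accurate either reaction energy is. For this step the count of molecules alone leads to -14.3 kcal/mol, the calculation to -16.0 kcal/mol: a gap of 1.7 kcal/mol, inside the count's margin of 2.0 kcal/mol. By the class's rule the estimate is 0.8 kcal/mol less 16.5 kcal/mol, or -15.7 kcal/mol: a gap of 0.3 kcal/mol to the computed -16.0 kcal/mol, inside that rule's margin of 0.9 kcal/mol; of the two the class's rule lands nearer. On the same geometries the more reliable ωB97M-V/def2-TZVP gives this step an electronic reaction energy of +10.8 kcal/mol.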